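Two bonds have to form and one has to break in `COC(=O)OC[C:8]#[CH:2].C[S:5][OH:7]>>COC(=O)OC[C:8](=[CH2:2])[S@@:5](C)=[O:7]`: C2-H7 and C8-S5 form, and O7-H7 breaks. The drawn structures say where each atom goes. H7 leaves O7 and ends on C2, the terminal carbon of the alkyne. S5, which carries the methyl group, ends on C8, the inner alkyne carbon that also carries the methylene of the carbonate side chain. O7 stays on S5 as the sulfoxide oxygen, and C2 ends as the methylene end of a carbon-carbon double bond.

As drawn, from left to right, this step is a syn addition of a sulfenic acid to an alkyne over five centres, giving the vinyl sulfoxide.

What remains open is numerical. How high is the saddle point of this step? How much energy does the step give off from reactants to product? And how far does each number differ from one level to the next? The saddle point and the minima on both sides were optimised at B3LYP-D3(BJ)/def2-SVP, and each other level named below is a single point on those structures. The level is B3LYP-D3(BJ)/def2-SVP in the gas phase, the energies are given in electronic energy and a barrier is counted from the separated molecules, unless something else is named. The calculation finds a barrier of 4.4 kcal/mol at B3LYP-D3(BJ)/def2-SVP in the gas phase, in electronic energy, above the separated molecules. For the step from reactants to product it yields a -30.1 kcal/mol reaction energy at B3LYP-D3(BJ)/def2-SVP in the gas phase, in electronic energy, between the separate, relaxed molecules of the two sides.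

The next single point is B3LYP-D3(BJ)/def2-TZVP, with the basis set changed and the functional kept. Here the saddle point comes out with a barrier of 6.7 kcal/mol at B3LYP-D3(BJ)/def2-TZVP//B3LYP-D3(BJ)/def2-SVP in the gas phase, in electronic energy, above the separated molecules. From B3LYP-D3(BJ)/def2-SVP to B3LYP-D3(BJ)/def2-TZVP//B3LYP-D3(BJ)/def2-SVP the barrier, counted from the separated molecules, rises by 2.3 kcal/mol; both barriers are in electronic energy in the gas phase. This single point also yields a -35.5 kcal/mol reaction energy at B3LYP-D3(BJ)/def2-TZVP//B3LYP-D3(BJ)/def2-SVP in the gas phase, in electronic energy, between the separate, relaxed molecules of the two sides.

The remaining single point keeps the basis set of the geometry and changes the functional. From B3LYP-D3(BJ)/def2-SVP to PBE0-D3(BJ)/def2-SVP//B3LYP-D3(BJ)/def2-SVP the barrier, counted from the separated molecules, falls by 2.6 kcal/mol; both barriers are in electronic energy in the gas phase. For the step from reactants to product this single point yields a -34.3 kcal/mol reaction energy at PBE0-D3(BJ)/def2-SVP//B3LYP-D3(BJ)/def2-SVP in the gas phase, in electronic energy, between the separate, relaxed molecules of the two sides. Two starting points are in use for its saddle point: the calculation gives a barrier of 1.8 kcal/mol at PBE0-D3(BJ)/def2-SVP//B3LYP-D3(BJ)/def2-SVP in the gas phase, in electronic energy, above the separated molecules and a barrier of 14.4 kcal/mol at PBE0-D3(BJ)/def2-SVP//B3LYP-D3(BJ)/def2-SVP in the gas phase, in electronic energy, above the complex of the two partners. One caution: in a basis of this size each partner borrows the other's basis functions once the two are close, which lowers the complex and the transition state by a few kcal/mol against the separated molecules (basis-set superposition).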